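`C[C:3]([C:6](=[O:2])[NH:8]N)=[CH2:7]`

Let us start with the ring in which everything happens: C3, C6, N8 and C7, the four reacting atoms that close up at the saddle point. We draw the starting material, `C[C:3]([C:6](=[O:2])[NH:8]N)=[CH2:7]`. C3 carries a methyl group, the methylene end C7 and the carbonyl carbon C6. C6 bears O2 and the nitrogen N8, and N8 carries the terminal amino group. On the other side of the board stands the product, `C[C:3](=[C:6]=[O:2])[CH2:7][NH:8]N`.

What has to happen between the two drawings? N8 leaves the carbonyl carbon and arrives at the methylene end. So N8-C6 breaks and C7-N8 forms, and that is the whole migration. The carbon skeleton adjusts around it. C7-C3 drops to a single bond, and C3-C6 rises to a double bond. What remains at C6 is a carbon doubly bonded on both sides, to C3 and to O2, while the hydrazine unit now hangs on a saturated C7.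

The structures of the saddle point and of the minima on both sides come from B3LYP-D3(BJ)/def2-SVP in the gas phase. All other levels on our board are single points on those structures.

Two questions are open now. How high is the climb to a four-membered ring of this kind? And how much does the answer move when we change the level and keep the structures?

Before any energy goes on the board, we fix the convention: what follows is electronic energy at B3LYP-D3(BJ)/def2-SVP in the gas phase wherever nothing else is named, with each barrier counted from the minimum at the reactant end of the path.

For the barrier we take the levels one after another, and keeping the structures of the saddle point and of the minima on both sides as B3LYP-D3(BJ)/def2-SVP gave them, the barrier in electronic energy above the minimum at the reactant end of the path in the gas phase is 59.6 kcal/mol at B3LYP-D3(BJ)/def2-SVP, 59.7 kcal/mol at B3LYP/def2-SVP, 62.8 kcal/mol at M06-2X/def2-TZVP and 61.6 kcal/mol at ωB97M-V/def2-TZVP.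

Next comes the other end of the path. What does the product cost against the starting material? At the geometry's own level the calculation finds a 27.7 kcal/mol reaction energy in electronic energy between the minima at the two ends of the path at B3LYP-D3(BJ)/def2-SVP in the gas phase. Leaving out the correction term, we get a 27.7 kcal/mol reaction energy in electronic energy between the minima at the two ends of the path at B3LYP/def2-SVP//B3LYP-D3(BJ)/def2-SVP in the gas phase. The third entry on the board is a 25.6 kcal/mol reaction energy in electronic energy between the minima at the two ends of the path at M06-2X/def2-TZVP//B3LYP-D3(BJ)/def2-SVP in the gas phase. The fourth is a 25.9 kcal/mol reaction energy in electronic energy between the minima at the two ends of the path at ωB97M-V/def2-TZVP//B3LYP-D3(BJ)/def2-SVP in the gas phase.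

Now we return to the barrier and write each difference against the geometry's own level, in the same order. To begin, set against B3LYP-D3(BJ)/def2-SVP, B3LYP/def2-SVP//B3LYP-D3(BJ)/def2-SVP moves the barrier, counted from the minimum at the reactant end of the path, by 0.1 kcal/mol, which counts as about the same, both in electronic energy in the gas phase. Then, set against B3LYP-D3(BJ)/def2-SVP, M06-2X/def2-TZVP//B3LYP-D3(BJ)/def2-SVP raises the barrier, counted from the minimum at the reactant end of the path, by 3.2 kcal/mol, both in electronic energy in the gas phase. And for the remaining level, set against B3LYP-D3(BJ)/def2-SVP, ωB97M-V/def2-TZVP//B3LYP-D3(BJ)/def2-SVP raises the barrier, counted from the minimum at the reactant end of the path, by 1.9 kcal/mol, both in electronic energy in the gas phase.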